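How high is the barrier of this step, given that I keep meeting different numbers for it?

Start from the drawing, before any number: `CO[C:7](=[CH2:9])/[CH:2]=[CH:6]/N(C)C.C[C:4]#[C:5]C#N>>CO[C:7]1=[CH:2][C@H:6](N(C)C)[C:5](C#N)=[C:4](C)[CH2:9]1`. The chain runs C9, C7, C2, C6. C9 is a methylene end, C7 carries a methoxy group, C2 carries a hydrogen, and C6 carries a dimethylamino group. In the alkyne, C4 carries a methyl group and C5 a cyano group. Two new bonds form, C9-C4 and C6-C5. The product holds a six-membered ring. C7-C2 rises to a double bond, while C9-C7 and C2-C6 each drop to a single bond. C4-C5 drops to a double bond. As drawn, from left to right, this step is a Diels-Alder reaction with an alkyne as the dienophile.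

From these structures one would expect a donor-loaded chain meeting an acceptor-bearing alkyne. The forecaster reasoned that the methoxy and dimethylamino groups would push electron density into the chain. It reasoned that the cyano group on C5 would make C4 the electrophilic end. The forecaster thought that this pairing should ease the reaction. It reasoned that an alkyne would be a less eager partner than the corresponding alkene, and that one cyano group would activate it modestly. The forecaster expected the barrier above the separated molecules to reflect both pulls. The forecaster reasoned that trading pi bonds for two new sigma bonds should pay off in energy. It thought that giving up the extended conjugation of the open chain would eat part of the gain.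

Now your question needs a convention. Energies are given in electronic energy at ωB97M-V/def2-TZVP//B3LYP-D3(BJ)/def2-SVP in the gas phase and a barrier is counted from the separated molecules, unless something else is named. On that footing the calculation finds a 15.9 kcal/mol barrier in electronic energy above the separated molecules at ωB97M-V/def2-TZVP//B3LYP-D3(BJ)/def2-SVP in the gas phase. The blind forecast of 12.0 kcal/mol for the barrier in electronic energy above the separated molecules at ωB97M-V/def2-TZVP//B3LYP-D3(BJ)/def2-SVP in the gas phase came out 3.9 kcal/mol too low.

A barrier depends on its starting point, and the two partners offer a second one. From there the calculation has a 21.5 kcal/mol barrier in electronic energy above the complex of the two partners at ωB97M-V/def2-TZVP//B3LYP-D3(BJ)/def2-SVP in the gas phase. How far apart do the two starting points lie? Counted from the complex of the two partners the barrier in electronic energy at B3LYP-D3(BJ)/def2-SVP in the gas phase is 7.9 kcal/mol higher than counted from the separated molecules. Keep basis-set superposition in mind: with a double-zeta basis, partners that sit close use each other's basis functions, so the complex and the saddle point both come out a few kcal/mol too low relative to the separated molecules.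

Next, hold the structures fixed and change the method. One set of structures, the saddle point and the minima on both sides as optimised at B3LYP-D3(BJ)/def2-SVP, gives a barrier in electronic energy above the separated molecules in the gas phase of 7.3 kcal/mol at B3LYP-D3(BJ)/def2-SVP, 17.0 kcal/mol at B3LYP/6-31G(d), 14.8 kcal/mol at M06-2X/def2-TZVP and 15.9 kcal/mol at ωB97M-V/def2-TZVP. Two of the shifts can be stated directly. With B3LYP-D3(BJ)/def2-SVP as the reference, B3LYP/6-31G(d)//B3LYP-D3(BJ)/def2-SVP gives a barrier, counted from the separated molecules, that is 9.7 kcal/mol higher, in electronic energy in the gas phase. With B3LYP-D3(BJ)/def2-SVP as the reference, M06-2X/def2-TZVP//B3LYP-D3(BJ)/def2-SVP gives a barrier, counted from the separated molecules, that is 7.5 kcal/mol higher, in electronic energy in the gas phase.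

The step leads to the product `COC1=C[C@H](N(C)C)C(C#N)=C(C)C1`. The path ends with a -46.6 kcal/mol reaction energy in electronic energy between the minima at the two ends of the path at ωB97M-V/def2-TZVP//B3LYP-D3(BJ)/def2-SVP in the gas phase. The same minima also carry a -41.2 kcal/mol reaction energy in electronic energy between the minima at the two ends of the path at B3LYP-D3(BJ)/def2-SVP in the gas phase. The two sides taken apart show a -57.8 kcal/mol reaction energy in electronic energy between the separate, relaxed molecules of the two sides at ωB97M-V/def2-TZVP//B3LYP-D3(BJ)/def2-SVP in the gas phase. The blind forecast of -42.0 kcal/mol for the reaction energy in electronic energy between the separate, relaxed molecules of the two sides at ωB97M-V/def2-TZVP//B3LYP-D3(BJ)/def2-SVP in the gas phase came out 15.8 kcal/mol too high.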